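`COC(=O)[N-:1][N+:6](C)=[CH2:5].Fc1ccc([C:3]#[CH:8])cc1`

Two bonds have to be made here, C5-C3 and N1-C8, and we write them into the reaction as drawn: `COC(=O)[N-:1][N+:6](C)=[CH2:5].Fc1ccc([C:3]#[CH:8])cc1>>COC(=O)[N:1]1[N:6](C)[CH2:5][C:3](c2ccc(F)cc2)=[CH:8]1`. As drawn, from left to right, this step is a 1,3-dipolar cycloaddition of an azomethine imine to an alkyne.

Let us read the left side slowly. In `COC(=O)[N-:1][N+:6](C)=[CH2:5]` the chain starts at N1, which carries the methoxycarbonyl group and the formal negative charge. N1 is bonded to N6, which carries a methyl group and the formal positive charge. N6 has a double bond to the methylene carbon C5. In `Fc1ccc([C:3]#[CH:8])cc1` C3 carries the fluorophenyl group, C8 carries the terminal hydrogen, and a triple bond joins the two. Nothing leaves in this reaction, and the drawing has no bond marked to break outright. C5-N6 is drawn double on the left and single on the right. C3-C8 is drawn triple on the left and double on the right.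

Now the right side. In `COC(=O)[N:1]1[N:6](C)[CH2:5][C:3](c2ccc(F)cc2)=[CH:8]1` the ring runs from N1 to N6, on to C5, C3 and C8, and back to N1. That makes a ring of five atoms. N6 keeps its methyl group, N1 keeps its methoxycarbonyl group, and neither nitrogen carries a formal charge. The drawing leaves the course of the path open, so we follow it from the left.

We fix our terms here: the setting, unless another is named: electronic energy, B3LYP-D3(BJ)/def2-SVP, the gas phase; a barrier is measured from the complex of the two partners. For the bonds, by bond order is meant the Wiberg bond order in the IAO basis.

We put our eyes on the pairs C5, C3 and N1, C8. At 2% of the stretch of the path in which the bonds change the electronic energy at B3LYP-D3(BJ)/def2-SVP in the gas phase is 4.5 kcal/mol above the complex of the two partners, with C5-C3 at 2.83 Å (bond order 0.05), N1-C8 at 2.50 Å (0.08).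

Where does the transition state lie along this stretch? The transition state lies at 37% of the stretch of the path in which the bonds change.

How high does it stand? The calculation gives a barrier of 9.5 kcal/mol above the complex of the two partners, in electronic energy at B3LYP-D3(BJ)/def2-SVP in the gas phase. Beside it stands a barrier of 12.8 kcal/mol above the complex of the two partners, in electronic energy at ωB97M-V/def2-TZVP//B3LYP-D3(BJ)/def2-SVP in the gas phase.

How far have the two forming bonds come at that saddle point? The two forming bonds have made 26% of their change in bond order at the transition state, on average: by that measure (under 40% early, over 60% late) it is early; where it lies on the way, in per cent of the stretch, is another measure.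

Which of the two has come further there? At the transition state, N1-C8 and C5-C3 are about equally far along.

And along the whole path, do N1-C8 and C5-C3 change together or one after the other? Along the path N1-C8 and C5-C3 change together. The path runs in one stage.

Where does each new bond reach the midpoint of its change? C5-C3 reaches half of its change at 55% of the stretch of the path in which the bonds change, and N1-C8 reaches half of its change at 55% of that stretch.

We turn to C5-C3 and N1-C8 again, now on the product side of the saddle point. At 99% of the stretch of the path in which the bonds change the electronic energy at B3LYP-D3(BJ)/def2-SVP in the gas phase is 42.8 kcal/mol below the complex of the two partners, with C5-C3 at 1.55 Å (bond order 0.96), N1-C8 at 1.47 Å (1.03). The point at 99% of that stretch is not the path's end: its energy stands 19.1 kcal/mol above the minimum at the product end of the path. Over the whole path we have a reaction energy of -61.9 kcal/mol between the minima at the two ends of the path, in electronic energy at B3LYP-D3(BJ)/def2-SVP in the gas phase.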